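Bonds to make and break in `CC(=O)[CH:3]=[N+:1]=[N-:8].COC[C:9](C)=[CH2:2]>>COC[C@@:9]1(C)[C@@H:3](C(C)=O)[N:1]=[N:8][CH2:2]1`: C3-C9 and N8-C2 form, while C3-N1 and C9-C2 each drop to a single bond. As drawn, from left to right, this step is a 1,3-dipolar cycloaddition of a diazo compound to an alkene.

Now the molecules, one at a time. The diazo compound `CC(=O)[CH:3]=[N+:1]=[N-:8]` is a methyl ketone with the diazo carbon C3 attached directly to the carbonyl carbon. C3 bears one hydrogen and the acetyl group, and it is doubly bonded to N1. N1 carries the formal positive charge and is doubly bonded in turn to the terminal N8, which carries the formal negative charge. None of the three labelled atoms of this chain bears anything else.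

The alkene `COC[C:9](C)=[CH2:2]` has two different ends. C9 bears a methyl group and a methoxymethyl group, so it has two carbon substituents and no hydrogen. The ether oxygen sits one carbon away from C9, on the methoxymethyl arm. C2 is a plain methylene end with two hydrogens.

The pairing as drawn puts the diazo carbon C3 on the substituted alkene carbon C9, and the terminal nitrogen N8 on the methylene end C2.

What is new in the product `COC[C@@:9]1(C)[C@@H:3](C(C)=O)[N:1]=[N:8][CH2:2]1` is a five-membered ring of C3, N1, N8, C2 and C9, with a double bond between N1 and N8 and both formal charges gone. C3 now bears its hydrogen and the acetyl group, C9 is a quaternary ring carbon with the methyl and methoxymethyl groups, and C2 is a ring methylene. C3 and C9 are both drawn as defined stereocentres.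

Gas phase, electronic energies, barriers from the separated molecules; the geometries come from B3LYP-D3(BJ)/def2-SVP. This step's barrier is 23.4 kcal/mol at M06-2X/def2-TZVP and 21.7 kcal/mol at ωB97M-V/def2-TZVP: it moves by -1.7 kcal/mol. Of its class 633 steps are computed alike: for them that move has a median of -1.5 kcal/mol, and eight of ten lie between -2.0 kcal/mol and -0.9 kcal/mol: this step lies inside that span. For a next step of this class computed alike: add the class's median to the barrier at M06-2X/def2-TZVP and allow for 0.6 kcal/mol: so near the sum came to the barrier at ωB97M-V/def2-TZVP in eight of ten or more of these steps. This step's own sum, 21.9 kcal/mol, misses its barrier at ωB97M-V/def2-TZVP by 0.2 kcal/mol: within the allowance.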